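In `COC[C@H:3](C)[C:9](=O)[N:5]=[N+:1]=[N-:6]>>COC[C@H:3](C)[N:5]=[C:9]=O.[N:1]#[N:6]` one bond has to be made, C3-N5, and two have to be broken, C3-C9 and N5-N1. As drawn, from left to right, this step is a Curtius rearrangement. On the left stands a single molecule, `COC[C@H:3](C)[C:9](=O)[N:5]=[N+:1]=[N-:6]`, an acyl azide. Its carbonyl carbon C9 carries a doubly bonded oxygen, the carbon C3 and a chain of three nitrogens. In that chain, N5 is singly bonded to C9 and doubly bonded to N1, and N1 is doubly bonded to the end nitrogen N6. N1 carries the formal plus charge and N6 the formal minus charge. C3 bears a hydrogen, a methyl group and a methoxymethyl group, and it is a stereocentre as drawn. On the right stand two separate molecules. One is the isocyanate `COC[C@H:3](C)[N:5]=[C:9]=O`, in which C3 is bonded straight to nitrogen N5. The carbon C9 now has no bond to C3 and sits between N5 and the oxygen, with a double bond to each, and C9-N5 rises to a double bond. The other is the nitrogen molecule `[N:1]#[N:6]`, made of N1 and N6 joined by a triple bond, with no formal charge on either atom. Both levels are run on one set of geometries, from B3LYP-D3(BJ)/def2-SVP; by reaction energy is meant the difference between the separate, relaxed molecules of the two sides; electronic energies in the gas phase are used throughout. This step's reaction energy reads -46.1 kcal/mol at B3LYP-D3(BJ)/def2-SVP and -55.1 kcal/mol at ωB97M-V/def2-TZVP: the reaction energy shifts by -9.0 kcal/mol. Over 224 counted steps of this class, the median shift is -9.1 kcal/mol, with eight of ten between -9.6 kcal/mol and -8.6 kcal/mol; this step is among those counted and lies inside that span. With a further step of this class in hand, the estimate of the reaction energy at ωB97M-V/def2-TZVP is the value at B3LYP-D3(BJ)/def2-SVP less 9.1 kcal/mol, usually to within 0.5 kcal/mol, as far as that span reaches from the median; the margin is on the shift between the two levels alone, not on how accurate either level is. On this step: -46.1 kcal/mol less 9.1 kcal/mol gives -55.2 kcal/mol; the value computed at ωB97M-V/def2-TZVP is -55.1 kcal/mol; 0.1 kcal/mol apart, inside the margin.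

How often such an estimate holds was counted on some computed cases of the class; for further cases it may hold less often.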